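How high is the barrier of the one step between the substrate and the phthalimide oxyl? The step as drawn reads `O[C@@H]([C@H:4]1Oc2c(cccc2)OC1)/C=C/[C@@H]1[C@H]2CC(=C[C@H]2C[C@H]1O)CCOCC(=O)O.c1cc2C([N:8](C(c2cc1)=O)[O:7])=O>>C(C(O)=O)OCCC1C[C@H]2[C@@H](C=1)C[C@H]([C@@H]2/C=C/[C@@H](O)[C:4]1Oc2ccccc2OC1)O.c1ccc2c(C(=O)[N:8](C2=O)[OH:7])c1`. Read left to right, the step is a hydrogen atom transfer to the phthalimide N-oxyl radical. In the reactants H4 is bonded to C4; in the products it is bonded to O7. So H4-O7 forms and C4-H4 breaks.

The substrate holds a six-membered ring with two oxygens, fused to a benzene ring. C4 is a member of that ring and bears H4 as its only hydrogen. Its other neighbours are a ring oxygen, a ring methylene and, outside the ring, a carbon with a hydroxyl group, and that carbon is joined to the carbon-carbon double bond of the side chain. On the other partner, O7 carries the unpaired electron and is bonded to N8, and N8 stands between two carbonyl groups. In the products the unpaired electron is drawn on C4, and O7 and H4 make up a hydroxyl group on N8.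

How long are the two changing bonds at the transition state? The two sides give the reference: the computation finds C4-H4 of length 1.09 Å at the path's start and H4-O7 at 0.98 Å in the path's last minimum. Between these two structures stands one with lengths of 1.24 Å for H4-O7 and 1.30 Å for C4-H4 at the saddle point. The bond N8-O7 is drawn single on both sides. How long is it in each of the three structures? The computed geometries have N8-O7 measuring 1.25 Å at the path's start, N8-O7 at 1.33 Å at the transition state and N8-O7 at 1.36 Å at the path's end.

What remains is the energy. For the energies, barriers are counted from the complex of both partners, in gas-phase free energy (298 K and 1 atm, Grimme's treatment of low modes). Both geometries and energies were taken from a neural network potential named OrbMol v2. The potential was built to copy ωB97M-V/def2-TZVPD. Electronic energies were corrected by a small network taught on like steps at the potential's target DFT level. This step has a barrier that comes to 21.1 kcal/mol. Where, then, does the step come out? The calculation returns an energy of reaction of 12.3 kcal/mol, from start to end of the path, where the products stay together as one complex. Only one starting conformer and arrangement of the partners was followed. Not drawn is a hydrogen bond at all three points, from a hydroxyl hydrogen that stays on its atom to a carbonyl oxygen (two bonds from N8). The thermal terms come from the potential without the correction.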